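`COC(=O)[C:8]1=[C:4](C)[CH2:5][O:6][C:7](=O)[CH2:3]1>>COC(=O)[C:8]([C:4](C)=[CH2:5])=[CH2:3].O=[C:7]=[O:6]`

`CC(=O)O[C:8]1=[C:4](C)[CH2:5][O:6][C:7](=O)[CH2:3]1>>CC(=O)O[C:8]([C:4](C)=[CH2:5])=[CH2:3].O=[C:7]=[O:6]`

Each of the two reactions drawn here, read from left to right, is a retro-hetero-Diels-Alder loss of carbon dioxide from a 3,6-dihydro-2-pyranone to a diene.

One group differs, and it sits on C8: the methoxycarbonyl member has a methoxycarbonyl group there, joined through its carbonyl carbon, and the acetoxy member has an acetoxy group, joined through its oxygen. The rest of the two drawings is identical. Each reactant is a six-membered ring, read round as C8, C4, C5, O6, C7, C3. C8 and C4 share the ring double bond, C4 carries a methyl group, C3 and C5 are methylene carbons, and C7 bears a carbonyl oxygen outside the ring.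

Now the bonds, the same for both members. Two bonds break, C3-C7 and C5-O6, and no bond forms between atoms that were apart. In the same step, C3-C8 rises to a double bond, C4-C5 rises to a double bond, O6-C7 rises to a double bond, and C8-C4 drops to a single bond. Position of the changed group: C8 keeps all three of its neighbours and is bonded directly to C3, an atom that loses a bond. Products: carbon dioxide, built from C7, O6 and the carbonyl oxygen, and a diene running C3, C8, C4, C5, with the changed group still on C8 and the methyl group still on C4.

Every barrier below is an electronic energy in the gas phase; either member's barrier starts from the reactant at its lowest located minimum; which barrier is the lower is said only for gaps over 1.0 kcal/mol; the energies at both levels rest on the geometries optimised at B3LYP-D3(BJ)/def2-SVP.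

The methoxycarbonyl member's barrier stands at 45.7 kcal/mol and the acetoxy member's at 40.0 kcal/mol at B3LYP/def2-SVP: the two lie 5.7 kcal/mol apart, and the acetoxy member has the lower barrier.

The barriers at B3LYP-D3(BJ)/def2-SVP are 44.8 kcal/mol for the methoxycarbonyl member and 39.4 kcal/mol for the acetoxy member; between the two lies a gap of 5.4 kcal/mol, the acetoxy member being the lower.

The barriers move by -0.9 kcal/mol for the methoxycarbonyl member and by -0.6 kcal/mol for the acetoxy member between B3LYP/def2-SVP and B3LYP-D3(BJ)/def2-SVP; the gap, the acetoxy member's barrier less the methoxycarbonyl member's, goes from -5.7 kcal/mol to -5.4 kcal/mol: a move of 0.3 kcal/mol.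

Across 387 counted pairs of 306 reactions in this class, a barrier's move has a median size of 0.9 kcal/mol, a gap's move one of 0.4 kcal/mol, and eight of ten gaps move by no more than 1.0 kcal/mol; the order that is called at B3LYP/def2-SVP, in 253 pairs, stands at B3LYP-D3(BJ)/def2-SVP in 236, is turned round in none and is too close to call in 17; the count takes in this pair too.

Should a further pair of this class come up, the estimate of the gap at B3LYP-D3(BJ)/def2-SVP is the gap at B3LYP/def2-SVP, to within 1.0 kcal/mol in eight cases of ten; against a gap's 0.4 kcal/mol, a barrier's own median move is 0.9 kcal/mol: twice as much or more; these numbers are on the change of level alone, not on how true either level is.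

With 0.3 kcal/mol, the move of this pair's gap lies within the allowance of 1.0 kcal/mol; the pair's order holds: the acetoxy member has the lower barrier at B3LYP/def2-SVP and at B3LYP-D3(BJ)/def2-SVP.

How often such an estimate holds was counted on some computed cases of the class; for further cases it may hold less often.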